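Let us start at the board with what has to give way: two bonds have to break in `N#Cc1ccc([C@:4]23O[C@H:8]([CH:3]=[CH:2]2)[C:6](C(F)(F)F)=[C:9]3C(F)(F)F)cc1>>N#Cc1ccc(-[c:4]2o[cH:8][c:6](C(F)(F)F)[c:9]2C(F)(F)F)cc1.[CH:2]#[CH:3]`, namely C4-C2 and C8-C3. As drawn, no new bond has to be made between atoms that were apart. As drawn, from left to right, this step is a retro-Diels-Alder loss of an alkyne from a 7-oxanorbornadiene to a furan.

Let us read the structures slowly. C4 carries the aryl ring with its cyano group, the bridging oxygen, C2 and C9. C8 carries a hydrogen, the same oxygen, C3 and C6. The two trifluoromethyl groups stand on C6 and C9. C2 and C3 are joined by a double bond in the reactant and by a triple bond in the alkyne on the right. What stays behind is the five-membered ring of C4, the oxygen, C8, C6 and C9, a ring we can already trace in the reactant. In the furan as we draw it, C9-C6 drops to a single bond, and C4-C9 and C6-C8 each rise to a double bond.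

So we have some questions for the calculation. How high is the saddle point between these two sides? What does each level give for the reaction energy? And how far do the barriers differ from level to level?

We take the saddle point and the minima on both sides as optimised at B3LYP-D3(BJ)/def2-SVP, and every other level we look at is a single point on those geometries. Energies are given in electronic energy at B3LYP-D3(BJ)/def2-SVP in the gas phase, unless something else is named, and a barrier is counted from the reactant at its lowest located minimum. We begin with the level of the geometries, where the climb from the reactant comes out as a barrier of 34.8 kcal/mol in electronic energy above the reactant at its lowest located minimum at B3LYP-D3(BJ)/def2-SVP in the gas phase. For the two sides of the step, the calculation gives a reaction energy of 12.3 kcal/mol in electronic energy between the separate, relaxed molecules of the two sides at B3LYP-D3(BJ)/def2-SVP in the gas phase.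

Now we hold the structures as they are and take the two remaining levels, one basis set after the other. The saddle point here carries a barrier of 36.8 kcal/mol in electronic energy above the reactant at its lowest located minimum at M06-2X/6-311+G(d,p)//B3LYP-D3(BJ)/def2-SVP in the gas phase. The two sides of the step stand apart by a reaction energy of 11.6 kcal/mol in electronic energy between the separate, relaxed molecules of the two sides at M06-2X/6-311+G(d,p)//B3LYP-D3(BJ)/def2-SVP in the gas phase. Going from B3LYP-D3(BJ)/def2-SVP to M06-2X/6-311+G(d,p)//B3LYP-D3(BJ)/def2-SVP, in electronic energy in the gas phase, raises the barrier, counted from the reactant at its lowest located minimum, by 2.0 kcal/mol.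

On to the last level on our board. Here the same saddle point carries a barrier of 36.3 kcal/mol in electronic energy above the reactant at its lowest located minimum at M06-2X/def2-TZVP//B3LYP-D3(BJ)/def2-SVP in the gas phase. Between the two sides we now write a reaction energy of 9.3 kcal/mol in electronic energy between the separate, relaxed molecules of the two sides at M06-2X/def2-TZVP//B3LYP-D3(BJ)/def2-SVP in the gas phase. Going from B3LYP-D3(BJ)/def2-SVP to M06-2X/def2-TZVP//B3LYP-D3(BJ)/def2-SVP, in electronic energy in the gas phase, raises the barrier, counted from the reactant at its lowest located minimum, by 1.5 kcal/mol.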